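The forecaster could see the two drawn structures, the list of bonds that change, and the level and medium of the calculation to come; it could see no length, no bond order and no energy. The reactant is `C[C@:8]1([CH:1]=O)[C@H:5](O)[C@H:7]1N`, a three-membered ring made of C8, C5 and C7. C8 bears a methyl group and the formyl carbon C1, C5 bears a hydroxyl group, and C7 bears an amino group. The product is `C/[C:8](=[CH:5]\O)[C@@H:7](N)[CH:1]=O`, an open chain. Between the two pictures the ring bond C7-C5 breaks, C8-C1 breaks, and C7-C1 forms. C8-C5 rises to a double bond. The formyl group stands on C8 in the reactant and on C7 in the product, and the four reacting atoms make up a ring of four at the saddle point.

The forecaster pictured the ring opening and the shift of the formyl carbon as a single event. It reasoned that the amino group would support positive character on its ring carbon, and that this would draw the migrating carbon toward that atom. The forecaster thought the formyl group a good migrating group because its carbonyl could bridge the two ring carbons. The forecaster assumed a clear release of energy from opening the small ring and forming the enol. It reasoned that breaking two single bonds around a bridged migrating carbon would nevertheless cost a good deal, and that no outside helper would be at hand in the gas phase. From rearrangements of this kind the forecaster inferred its value for the barrier. The transition state was expected to be central. The migrating carbon was expected to stand roughly equally distant from both ring carbons, with both of its bonds expected to be strongly stretched.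

The geometry comes before the energies. At the saddle point the calculation gives 1.85 Å for C7-C5 and 1.58 Å for C8-C1 and 1.64 Å for C7-C1 at the transition state. On the two bonds of the migrating carbon: C7-C1 at the transition state, 1.64 Å, is longer than C8-C1, 1.58 Å. For what follows, the charges are IAO charges and the bond orders are of Wiberg's kind, in the IAO basis, at B3LYP-D3(BJ)/def2-SVP on the data set's geometries. The calculation gives a bond order of 0.57 for C7-C5 at the transition state, a bond order of 0.83 for C8-C1 and a bond order of 0.73 for C7-C1. The bond between C8 and C5 shows a bond order of 1.24 for C8-C5. On how much of its change each bond has made: C7-C1 has made 77% of its change in bond order, and C7-C5 has made 41% of its change in bond order. For the old bond of the formyl carbon, C8-C1 has made 19% of its change in bond order. Over all three, on average the three forming and breaking bonds stand at 46% of their change in bond order. The charges found on the two carbons that exchange the formyl group are C7 with a charge of 0.01 e and C8 with a charge of 0.02 e. The calculation also finds C1 with a charge of 0.18 e.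

The question of height remains. For the energies, the level is B3LYP-D3/TZVP in the gas phase and the energies are given in electronic energy, unless something else is named; a barrier is counted from the reactant as the data set optimised it on its own. The saddle point and the energies, at B3LYP-D3/TZVP, come from the RGD1 data set, which assigned the saddle point to this reaction with a trained classifier and reports no path followed from it at a DFT level; ours, on the data set's geometries, are the bond orders and charges, at B3LYP-D3(BJ)/def2-SVP. The data set lists this step in the opposite direction: the side told here as the reactant is the one that it lists as the product, and the barrier told here is counted from the data set's own energies of the saddle point and of that side. The calculation gives a barrier of 66.0 kcal/mol in electronic energy at B3LYP-D3/TZVP in the gas phase (above the reactant as the data set optimised it on its own). Between the two sides it gives a reaction energy of -7.1 kcal/mol in electronic energy at B3LYP-D3/TZVP in the gas phase (between the molecules of the two sides, each as the data set optimised it on its own). For the way back it gives a reverse barrier of 73.2 kcal/mol in electronic energy at B3LYP-D3/TZVP in the gas phase (above the product as the data set optimised it on its own).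

The verdicts are taken item by item. On the height: the blind forecast of 36.0 kcal/mol for the barrier in electronic energy at B3LYP-D3/TZVP in the gas phase (above the reactant as the data set optimised it on its own) lies 30.0 kcal/mol under the calculated value. On the position of the saddle point: the blind forecast that the transition state would be central holds: the saddle point is central. On the breaking bond of the formyl carbon: the blind forecast of 1.95 Å for C8-C1 at the transition state is 0.37 Å longer than the calculated value. On its forming bond: the forecast of 2.05 Å for C7-C1 is 0.41 Å longer than the calculated value.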